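Bonds to make and break in `CO[C:5]1=[CH:8][CH:1]=[CH:7][CH2:2][S:9](=O)(=O)[CH2:6]1>>CO[C:5](/[CH:8]=[CH:1]\[CH:7]=[CH2:2])=[CH2:6].O=[S:9]=O`, by label: C2-S9 and C6-S9 break, and nothing joins atoms that start apart. As drawn, from left to right, this step is a cheletropic loss of sulfur dioxide from a 2,7-dihydrothiepine 1,1-dioxide to a hexa-1,3,5-triene whose middle double bond is cis along the chain. The reactant `CO[C:5]1=[CH:8][CH:1]=[CH:7][CH2:2][S:9](=O)(=O)[CH2:6]1` is a seven-membered ring, running S9, C2, C7, C1, C8, C5, C6 and back to S9. S9 carries two oxygens and sits between two methylene carbons, C2 and C6. C2 is bonded to C7, one end of the C7-C1 double bond. C6 is bonded to C5, which bears the methoxy group and is double-bonded to C8. A single bond joins C8 to C1, and the two double bonds of the ring are conjugated. Sulfur leaves with both its oxygens as `O=S=O`, and the ring opens to the chain `[CH2:2]=[CH:7]/[CH:1]=[CH:8]\[C:5](=[CH2:6])OC`. In that chain C2-C7, C1-C8 and C5-C6 each rise to a double bond, while C7-C1 and C8-C5 each drop to a single bond. C2 and C6 are now the two methylene ends of the triene. Gas phase, electronic energies, barriers from the reactant at its lowest located minimum; the geometries come from B3LYP-D3(BJ)/def2-SVP. At M06-2X/def2-TZVP this step's barrier is 32.1 kcal/mol, at ωB97M-V/def2-TZVP 34.6 kcal/mol: a move by +2.5 kcal/mol. Over 109 steps of the class, computed alike, that change has a median of +2.7 kcal/mol; its middle eight tenths run from +2.5 kcal/mol to +3.0 kcal/mol: this step lies at the lower edge of that span. Take the barrier at M06-2X/def2-TZVP of a next step computed alike and add the median of its class; the barrier at ωB97M-V/def2-TZVP should lie within 0.3 kcal/mol of that: in the class itself that held for eight of ten or more of the steps. Left as it stands, this step's 32.1 kcal/mol at M06-2X/def2-TZVP lies 2.5 kcal/mol from its barrier at ωB97M-V/def2-TZVP; the class's median added gives a sum of 34.8 kcal/mol, 0.2 kcal/mol away: within the allowance. This step belongs to the 109 steps counted.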